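`FC(F)(F)[C:6]([CH:4]=[C:10]=[O:3])=[O:9].C[C:2](CC(F)(F)F)=[O:1]>>C[C@:2]1(CC(F)(F)F)[O:9][C:6](C(F)(F)F)=[CH:4][C:10](=[O:3])[O:1]1`

`C[C:6](=[O:9])[CH:4]=[C:10]=[O:3].C[C:2](CC(F)(F)F)=[O:1]>>C[C:6]1=[CH:4][C:10](=[O:3])[O:1][C@:2](C)(CC(F)(F)F)[O:9]1`

The two reactions shown share their class: either one, taken from left to right as drawn, is a [4+2] cycloaddition of an alpha-oxoketene with a carbonyl compound to a 1,3-dioxin-4-one.

The single change between the two: the group on C6 is trifluoromethyl in the trifluoromethyl member and methyl in the methyl member.

Left-hand side, in each member: two molecules. One is the alpha-oxoketene, an open chain. C6 is a carbonyl carbon, double-bonded to O9 and singly bonded to C4; C4 carries one hydrogen and is double-bonded to C10; C10 is double-bonded to O3. The other molecule is a ketone, the same one in both members: its carbonyl carbon C2, double-bonded to O1, bears a methyl group and a trifluoroethyl group.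

Right-hand side, in each member: one molecule, a six-membered ring running C2, O9, C6, C4, C10, O1 and back to C2. Two new bonds form, O9-C2 and C10-O1. O9-C6, C4-C10 and C2-O1 each drop to a single bond. C6-C4 rises to a double bond.

The changed group stands on C6 on both sides, so it sits directly on an atom whose bonds change. On the left, C6 is the carbon of the carbonyl group; on the right, it is a ring atom at one end of the C6-C4 double bond. C6 is bonded to O9, one end of the new O9-C2 bond. C4 lies between C6 and C10, one end of the new C10-O1 bond.

Two reaction energies within 1.0 kcal/mol of each other are too close to call; otherwise the more negative one is named as the lower; the reaction energies compared are electronic ones, from the single level B3LYP-D3(BJ)/def2-SVP; structures are not part of the comparison: reactants and products are the gas-phase ones in both media; both reaction energies are defined alike: the difference between the separate, relaxed molecules of the two sides, with the left-hand side subtracted.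

In the gas phase the trifluoromethyl member shows a reaction energy of -29.2 kcal/mol, the methyl member one of -32.1 kcal/mol; the difference comes to 2.9 kcal/mol, and the lower value belongs to the methyl member.

The reaction energies in a conductor-like polarizable continuum model of toluene are -28.2 kcal/mol (the trifluoromethyl member) and -30.8 kcal/mol (the methyl member): the methyl member is lower in reaction energy by 2.6 kcal/mol.

The methyl member's reaction energy less the trifluoromethyl member's equals the energy of an exchange on paper, in which the methyl member's reaction runs forwards and the trifluoromethyl member's backwards.

The shifts from the gas phase to the conductor-like model of toluene are +1.0 kcal/mol (the trifluoromethyl member) and +1.3 kcal/mol (the methyl member): the difference goes from -2.9 kcal/mol to -2.6 kcal/mol, a change of 0.3 kcal/mol.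

From 468 reactions of this class 824 pairs were formed and counted: one reaction energy shifts by 0.9 kcal/mol and a pair's difference by 0.3 kcal/mol (median sizes); in eight pairs out of ten the difference changes by 0.6 kcal/mol at most; a lower member can be named in the gas phase in 551 pairs: in the conductor-like model of toluene the same member is lower in 524, the other in none, and the call is too close in 27; this pair was itself counted.

For a pair of the class that was not counted, carry the difference in the gas phase over unchanged; eight times out of ten the difference in the conductor-like model of toluene lies within 0.6 kcal/mol of that; in 524 of the 551 ranked pairs the lower member stays the same; single reaction energies are shifted at least twice as much, 0.9 kcal/mol against 0.3 kcal/mol in the median; what is measured is the change of medium, not the error of the continuum model.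

In this pair the difference changes by 0.3 kcal/mol, within the rule's 0.6 kcal/mol; and the methyl member keeps the lower reaction energy from the gas phase to the conductor-like model of toluene.

How often such an estimate holds was counted on some computed cases of the class; for further cases it may hold less often.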